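`C[CH2:6][CH:2]=O.[H]/N=[CH:1]/N`

Student: In this step two molecules exchange partners, so what has to happen to the bonds, how high is the barrier, and what should I allow for on a next step of its class?

Tutor: Start with the bonds to be made and broken, C6-H1, C2-C1, C1-H1 and C6-C2, whose carbons are all labelled in `C[CH2:6][CH:2]=O.[H]/N=[CH:1]/N>>C[CH3:6].[H]/N=[C:1](/N)[CH:2]=O`. In this step a carbon-carbon bond forms, a carbon-hydrogen bond forms, a carbon-carbon bond breaks and a carbon-hydrogen bond breaks; the steps of its class, steps that start from two molecules, taken from a public data set and computed anew, all share this pattern of bonds between the same elements. Membership goes by the changing bonds and by which of them share an atom, not by what else the molecules bear; the largest member has 10 non-hydrogen atoms. One molecule is propanal, a chain of three carbons. Its aldehyde carbon, C2, bears one hydrogen and a doubly bonded oxygen, and it is joined to C6, a methylene carbon that bears two hydrogens and the methyl group. The other molecule is formamidine, which has a single carbon, C1. That carbon bears H1, an amino group and a doubly bonded nitrogen with one hydrogen of its own. Neither molecule carries a formal charge, and neither contains a ring. The reacting atoms are three carbons and one hydrogen: C1, C2, C6 and H1. At the saddle point they form a ring of four atoms. C1-H1 breaks and C6-C2 breaks in the same step. C6-H1 forms, and C6 with its methyl group departs as ethane. C2-C1 forms, and C1 now bears the formyl group, made up of C2 with its hydrogen and oxygen, where H1 stood.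

On geometries from B3LYP-D3(BJ)/def2-SVP throughout: electronic energies in the gas phase, with barriers from the separated molecules. At M06-2X/def2-TZVP this step's barrier is 77.4 kcal/mol, at ωB97M-V/def2-TZVP 79.3 kcal/mol: a move by +1.9 kcal/mol. Over 86 steps of the class, computed alike, that change has a median of +1.5 kcal/mol; its middle eight tenths run from +0.8 kcal/mol to +1.9 kcal/mol: this step lies at the upper edge of that span. The barrier at ωB97M-V/def2-TZVP of a next step computed alike is estimated by its barrier at M06-2X/def2-TZVP with the class's median added, give or take 0.7 kcal/mol: eight of ten or more of the counted steps lay inside. If nothing is added, this step's barrier at M06-2X/def2-TZVP is 1.9 kcal/mol off the one at ωB97M-V/def2-TZVP; adding the median gives 78.9 kcal/mol and leaves 0.4 kcal/mol: within the allowance. The 86 steps counted include this step.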